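Reading the drawing first: `CC(=O)c1ccc(/[CH:9]=[CH:8]/[CH2:4][S:7][C:3]#[N:1])cc1>>CC(=O)c1ccc([C@@H:9]([CH:8]=[CH2:4])[N:1]=[C:3]=[S:7])cc1`. On the left, C9 carries a hydrogen and a benzene ring, and that ring has an acetyl group para to C9. C9 is double-bonded to C8, C8 is joined to the methylene carbon C4, and C4 bears S7. S7 carries the cyano group, C3 and N1. On the right, C9 keeps its hydrogen and its ring, and it now bears N1 of an isothiocyanate group and a vinyl group made of C8 and C4.

N1-C9 forms and S7-C4 breaks. C3-S7 rises to a double bond, C4-C8 rises to a double bond, N1-C3 drops to a double bond, and C8-C9 drops to a single bond. As drawn, from left to right, this step is a [3,3]-sigmatropic rearrangement of an allylic cyanate or thiocyanate to an isocyanate or isothiocyanate. At the saddle point the reacting atoms form a ring of six atoms.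

That saddle point and the minima on both sides were optimised at B3LYP-D3(BJ)/def2-SVP, and every other level here is a single point on those geometries. For these notes, the level is B3LYP-D3(BJ)/def2-SVP in the gas phase and the energies are given in electronic energy, unless something else is named; a barrier is counted from the reactant at its lowest located minimum. What does each other level do to the barrier of this step? What reaction energy comes with each level?

The first case changes the basis set alone. In electronic energy in the gas phase, the change from B3LYP-D3(BJ)/def2-SVP to B3LYP-D3(BJ)/def2-TZVP//B3LYP-D3(BJ)/def2-SVP moves the barrier, counted from the reactant at its lowest located minimum, by 0.8 kcal/mol, which counts as about the same. Two other functionals come next, on that same basis set. In electronic energy in the gas phase, the change from B3LYP-D3(BJ)/def2-SVP to PBE0-D3(BJ)/def2-TZVP//B3LYP-D3(BJ)/def2-SVP raises the barrier, counted from the reactant at its lowest located minimum, by 4.6 kcal/mol. In electronic energy in the gas phase, the change from B3LYP-D3(BJ)/def2-SVP to ωB97X-D/def2-TZVP//B3LYP-D3(BJ)/def2-SVP raises the barrier, counted from the reactant at its lowest located minimum, by 8.5 kcal/mol. The remaining level has its own functional and its own basis set. In electronic energy in the gas phase, the change from B3LYP-D3(BJ)/def2-SVP to M06-2X/6-311+G(d,p)//B3LYP-D3(BJ)/def2-SVP raises the barrier, counted from the reactant at its lowest located minimum, by 7.0 kcal/mol.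

Now the barriers themselves, in that order. The starting point is a barrier of 18.4 kcal/mol above the reactant at its lowest located minimum, in electronic energy at B3LYP-D3(BJ)/def2-SVP in the gas phase. The first single point gives a barrier of 19.2 kcal/mol above the reactant at its lowest located minimum, in electronic energy at B3LYP-D3(BJ)/def2-TZVP//B3LYP-D3(BJ)/def2-SVP in the gas phase. Next comes a barrier of 23.0 kcal/mol above the reactant at its lowest located minimum, in electronic energy at PBE0-D3(BJ)/def2-TZVP//B3LYP-D3(BJ)/def2-SVP in the gas phase. The third single point gives a barrier of 26.9 kcal/mol above the reactant at its lowest located minimum, in electronic energy at ωB97X-D/def2-TZVP//B3LYP-D3(BJ)/def2-SVP in the gas phase. The list closes with a barrier of 25.4 kcal/mol above the reactant at its lowest located minimum, in electronic energy at M06-2X/6-311+G(d,p)//B3LYP-D3(BJ)/def2-SVP in the gas phase.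

Now the two ends of the step, in the same order. The calculation starts from a -6.3 kcal/mol reaction energy between the reactant and the product, each at its lowest located minimum, in electronic energy at B3LYP-D3(BJ)/def2-SVP in the gas phase. The first single point has a -1.9 kcal/mol reaction energy between the reactant and the product, each at its lowest located minimum, in electronic energy at B3LYP-D3(BJ)/def2-TZVP//B3LYP-D3(BJ)/def2-SVP in the gas phase. Then comes a -2.7 kcal/mol reaction energy between the reactant and the product, each at its lowest located minimum, in electronic energy at PBE0-D3(BJ)/def2-TZVP//B3LYP-D3(BJ)/def2-SVP in the gas phase. The third single point has a -2.3 kcal/mol reaction energy between the reactant and the product, each at its lowest located minimum, in electronic energy at ωB97X-D/def2-TZVP//B3LYP-D3(BJ)/def2-SVP in the gas phase. The list ends on a -2.3 kcal/mol reaction energy between the reactant and the product, each at its lowest located minimum, in electronic energy at M06-2X/6-311+G(d,p)//B3LYP-D3(BJ)/def2-SVP in the gas phase.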